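In `[NH:6]=[CH2:9].CO[NH:4][CH:2]=[CH2:1]>>CO/[N:4]=[CH:2]\[CH2:1][CH2:9][NH2:6]`, a methoxy group sits on N4, which also bears H4 and is bonded to the vinyl carbon C2. The class of this step gathers steps that start from two molecules, drawn from a public data set and recomputed alike, in each of which, as here, a carbon-carbon bond forms, a hydrogen-nitrogen bond forms, a hydrogen-nitrogen bond breaks, a carbon-nitrogen single bond becomes a double bond, a carbon-carbon double bond becomes a single bond and a carbon-nitrogen double bond becomes a single bond. In the steps of one class the same bonds change and the same ones share an atom; the members have at most 10 non-hydrogen atoms. One molecule, `[CH2:9]=[NH:6]`, is methanimine: the imine carbon C9 bears two hydrogens and no other group, and the imine nitrogen N6 bears one hydrogen. The other, `[CH2:1]=[CH:2][NH:4]OC`, is a vinyl derivative of methoxyamine: C2 bears one hydrogen and N4, and the methylene end C1 bears two hydrogens and no substituent. The new carbon-carbon bond C9-C1 forms between the methylene end of the vinyl group and the imine carbon. H4 changes nitrogen: N4-H4 breaks and N6-H4 forms. Three further bonds change order in the same step: C1-C2 drops to a single bond, C2-N4 rises to a double bond and C9-N6 drops to a single bond. At the saddle point the reacting atoms C1, C2, N4, H4, N6 and C9 form a ring of six atoms. The product `CO/[N:4]=[CH:2]\[CH2:1][CH2:9][NH2:6]` is an oxime ether with a new chain from C2 through C1 and C9 to an amino group: N6 now bears two hydrogens, and N4 bears the methoxy group and no hydrogen. Counted from the separated molecules: electronic energies, gas phase, geometries from B3LYP-D3(BJ)/def2-SVP throughout. From B3LYP/def2-SVP to B3LYP-D3(BJ)/def2-SVP this step's barrier goes from 14.9 kcal/mol to 9.8 kcal/mol: by -5.1 kcal/mol. The 34 steps of its class computed alike show -7.0 kcal/mol in the median for that change, eight of ten between -7.8 kcal/mol and -5.3 kcal/mol: this step lies over the upper end of that span. For a next step of this class computed alike: add the class's median to the barrier at B3LYP/def2-SVP and allow for 1.7 kcal/mol: in eight of ten or more of these steps the sum lay that near the barrier at B3LYP-D3(BJ)/def2-SVP. Left as it stands, this step's 14.9 kcal/mol at B3LYP/def2-SVP lies 5.1 kcal/mol from its barrier at B3LYP-D3(BJ)/def2-SVP; adding the median gives 7.9 kcal/mol and leaves 1.9 kcal/mol: outside the allowance. This step belongs to the 34 steps counted.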